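The forecaster could see the drawn structures and which bonds change, and it could see no number from the calculation. The reaction as drawn is `[cH:7]1[c:1](O)c(C2=NN[C@H](c3ccc(cc3)Cl)C2)c2oc(=O)cc(-c3ccccc3)c2[cH:3]1.[CH3:9]>>c1(-c2ccccc2)c2c(C(=[C:1]([C@@H:7]([CH3:9])[CH:3]2)O)C2C[C@@H](c3ccc(Cl)cc3)NN=2)oc(c1)=O`. What happens here is an attack of a small carbon radical on a ring carbon of a six-membered aromatic ring.

The substrate is a fused ring system. Its benzene ring carries the hydroxyl group on C1, and the ring carbon next to C1 bears a five-membered ring with two nitrogens and a chlorophenyl group. The second fused ring is the lactone, which carries a phenyl group. C7 has one hydrogen and stands between C1 and C3. The methyl carbon is C9, and the one bond that forms is C7-C9. In the product, C7 is tetrahedral, C3-C7 and C7-C1 are drawn as single bonds, and C3 carries the unpaired electron.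

The forecaster reasoned that methyl adding to benzene would be the yardstick. It reasoned that the spin should be shared by C3 and positions further around the ring. The forecaster thought that conjugation with the unsaturated lactone would spread that spin wider than in simple benzene, which is a mistake, as the lactone's alkene is attached meta to C7, where resonance cannot carry the spin into it. It also thought that C3-C7 would have more double-bond character than a benzene bond, so less ring stabilization should be lost on attack. The forecaster judged the methyl radical to be nearly neutral in polarity, so the hydroxyl group should have a small effect. The forecaster concluded that the barrier should sit somewhat below the benzene yardstick. The forecaster assumed that so reactive an alkyl radical should meet an early transition state. The forecaster inferred that the forming C7-C9 bond should be long there.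

Gas-phase electronic energy is meant, measured from the separate molecules. The origin of both energies and geometries is the neural network potential OrbMol v2.

The addition faces an 8.2 kcal/mol barrier. The blind forecast of 7.5 kcal/mol for the barrier ended up 0.7 kcal/mol too low. For the overall step, the calculation finds a reaction energy of -16.1 kcal/mol, between the separate, relaxed molecules of both sides. One initial conformer stands behind the barrier.

Now the two ring bonds at the attacked carbon. The reactant shows C3-C7 at 1.37 Å at the path's start and C7-C1 at 1.40 Å at the reactant end of the path. The transition state has a C3-C7 distance of 1.39 Å at the transition state and C7-C1 at 1.42 Å at the saddle point. The product carries C3-C7 at 1.49 Å at the end of the path and C7-C1 at 1.50 Å at the path's end.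

Then the new bond. The optimised product has a C7-C9 length of 1.54 Å at the product end, and the saddle point has C7-C9 of length 2.18 Å in the transition state. The forecast of 2.30 Å for C7-C9 ended up 0.12 Å too long. The potential approximates ωB97M-V/def2-TZVPD. The energy of the separated reactants was raised by four tenths of a kcal/mol, to match DFT on related steps.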